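Which bonds have to be made and broken in `c1cc([CH:2]=[CH2:8])cs1.C[C:4](=[O:9])[O:3][OH:1]>>c1cc([C@@H:2]2[CH2:8][O:1]2)cs1.C[C:4]([OH:9])=[O:3]`? Oxygen O1 has to end up bonded to both vinyl carbons, so C8-O1 and C2-O1 form. O1 starts out bonded to O3 and H1, so O1-O3 breaks and O1-H1 breaks. H1 ends on O9, where the H1-O9 bond forms. Three bonds form and two break.

What becomes of the vinyl group of `[CH2:8]=[CH:2]c1ccsc1`? C2 bears the thiophene ring, and C8 is the methylene end. C8-C2 drops to a single bond. The epoxide `c1cc([C@@H:2]2[CH2:8][O:1]2)cs1` holds a three-membered ring of C2, C8 and O1, with the thiophene ring still on C2. That five-membered ring carries no reacting label and stays as drawn.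

What is left of the peroxy acid `C[C:4](=[O:9])[O:3][OH:1]`? C4 keeps O3 and O9, but the two oxygens swap roles. As drawn, O9 is the carbonyl oxygen, and O3 is the peroxide oxygen joined to C4 by a single bond. C4-O9 drops to a single bond, and O3-C4 rises to a double bond. O9 now bears the former H1 as the hydroxyl oxygen of acetic acid `C[C:4](=[O:3])[OH:9]`, and O3 is its carbonyl oxygen. The methyl group on C4 takes no part.

Does the bookkeeping close at each atom? O1 has two bonds on each side of the arrow, to O3 and H1 on the left and to C2 and C8 on the right. O3 has two bonds on each side as well, and O9 likewise. Every drawn structure is neutral, with no formal charge on any atom. All of these changes belong to the same step, which runs through one saddle point.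

Energies are electronic, at B3LYP-D3(BJ)/def2-SVP; the barrier is counted from the complex of the two partners; each number in a solvent rests on single points at the gas-phase geometries and is set against the gas phase; 0.5 kcal/mol or less counts as about the same. The calculation finds a barrier of 20.5 kcal/mol in the gas phase for this step.

Acetonitrile lowers the barrier by 3.7 kcal/mol in the conductor-like model and lowers it by 2.8 kcal/mol in SMD. Toluene lowers the barrier by 1.9 kcal/mol in the conductor-like model and lowers it by 1.4 kcal/mol in SMD. Of the two solvents in the conductor-like model, acetonitrile gives the lower barrier, by 1.8 kcal/mol.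

The charges are IAO charges. The named atoms are, as drawn, the vinyl carbons C2 and C8, the peroxide oxygens O1 and O3, the acidic hydrogen H1, and the carbonyl carbon C4 with its oxygen O9: at them C8-O1, C2-O1 and H1-O9 form, O1-H1 and O1-O3 break, O3-C4 rises to a double bond, and C8-C2 and C4-O9 drop to a single bond. Signs aside, the named atoms bear about as much charge at the transition state as at the reactant end of the path. In every 100 steps computed alike whose named atoms bear about as much charge, signs aside, at the transition state, acetonitrile in the conductor-like model lowers the barrier in 55, raises it in 12 and leaves it about the same in 33: this step belongs to the 55 with the lower barrier; in SMD acetonitrile lowers this step's barrier.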